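Student: When somebody quotes the barrier of this cycloaddition, which number do they mean?

Tutor: Start with the drawn molecules, `CCOC(=O)[C:6]#[N+:3][O-:2]` and `[CH2:7]=[CH:8]COC`. In the nitrile oxide, C6 carries an ethyl ester group and is joined to N3, which bears the formal positive charge; O2 bears the negative one. In the alkene, C7 is a plain methylene end, and C8 carries the methoxymethyl group. The product `CCOC(=O)[C:6]1=[N:3][O:2][C@H:8](COC)[CH2:7]1` shows what must happen. C6-C7 forms and O2-C8 forms, the triple bond C6-N3 drops to a double bond, and the alkene bond C7-C8 drops to a single bond. At the transition state the reacting atoms make a ring of five atoms.

From these structures alone a forecaster reasoned as follows. The forecaster argued that no bond is cut outright, so the climb should come only from bending the two partners toward the ring and from the match of their frontier orbitals. It reasoned that the ester group pulls electron density from the dipole, and that this should ease the climb compared with a plain nitrile oxide. The group on C8 was expected to matter hardly at all. For the reaction energy, the forecaster reasoned that pi bonding is traded for two sigma bonds and that the separated charges are quenched, so it expected a strong release of energy.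

Now the convention: barriers are counted from the separated molecules; unless something else is named they are given in electronic energy, in the gas phase, at ωB97M-V/def2-TZVP//B3LYP-D3(BJ)/def2-SVP. For this saddle point the calculation gives a 10.9 kcal/mol barrier in electronic energy above the separated molecules at ωB97M-V/def2-TZVP//B3LYP-D3(BJ)/def2-SVP in the gas phase. On the height of the climb, the blind forecast of 11.0 kcal/mol for the barrier in electronic energy above the separated molecules at ωB97M-V/def2-TZVP//B3LYP-D3(BJ)/def2-SVP in the gas phase lies 0.1 kcal/mol over the calculated value and counts as a hit. Across the whole step stands a reaction energy of -55.8 kcal/mol in electronic energy between the separate, relaxed molecules of the two sides at ωB97M-V/def2-TZVP//B3LYP-D3(BJ)/def2-SVP in the gas phase. The blind forecast of -50.0 kcal/mol for the reaction energy in electronic energy between the separate, relaxed molecules of the two sides at ωB97M-V/def2-TZVP//B3LYP-D3(BJ)/def2-SVP in the gas phase lies 5.8 kcal/mol over the calculated value.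

That is one number for the barrier, and here come the others. The two partners can form a complex on the way in, and with that as the starting point the same saddle point shows a 14.1 kcal/mol barrier in electronic energy above the complex of the two partners at ωB97M-V/def2-TZVP//B3LYP-D3(BJ)/def2-SVP in the gas phase.

Next, keep the geometries and vary the method: with the saddle point and the minima on both sides kept as optimised at B3LYP-D3(BJ)/def2-SVP, the barrier in electronic energy above the separated molecules in the gas phase comes to 6.1 kcal/mol at B3LYP-D3(BJ)/def2-SVP, 13.4 kcal/mol at M06-2X/def2-TZVP, 6.7 kcal/mol at PBE0-D3(BJ)/def2-SVP and 10.9 kcal/mol at ωB97M-V/def2-TZVP. Set against the geometry's own method, in electronic energy in the gas phase, the change from B3LYP-D3(BJ)/def2-SVP to M06-2X/def2-TZVP//B3LYP-D3(BJ)/def2-SVP raises the barrier, counted from the separated molecules, by 7.4 kcal/mol. For the other small-basis method, in electronic energy in the gas phase, the change from B3LYP-D3(BJ)/def2-SVP to PBE0-D3(BJ)/def2-SVP//B3LYP-D3(BJ)/def2-SVP moves the barrier, counted from the separated molecules, by 0.6 kcal/mol, which counts as about the same.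

The surroundings come at the end. For the polar medium, going from the gas phase to the SMD (solvation model based on density) continuum model of acetonitrile at B3LYP-D3(BJ)/def2-SVP, in electronic energy, moves the barrier, counted from the separated molecules, by 0.8 kcal/mol, which counts as about the same. For the other medium, going from the gas phase to the SMD (solvation model based on density) continuum model of toluene at B3LYP-D3(BJ)/def2-SVP, in electronic energy, moves the barrier, counted from the separated molecules, by 0.9 kcal/mol, which counts as about the same.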